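`Clc1cccc([C@@H:4]2[CH:8]=[CH:11][CH2:10][CH:2]=[CH:9]2)c1`

A meta-chlorophenyl group and a single hydrogen, H4, sit on C4 of a six-membered ring, and C10, across that ring, is a methylene carbon carrying H10 and a second, unnamed hydrogen. The reaction as drawn is `Clc1cccc([C@@H:4]2[CH:8]=[CH:11][CH2:10][CH:2]=[CH:9]2)c1>>Clc1cccc(-[c:4]2[cH:8][cH:11][cH:10][cH:2][cH:9]2)c1.[H][H]`. As drawn, from left to right, this step is a loss of dihydrogen from a cyclohexa-1,4-diene to an arene. C4 is bonded to C8 and C9, and C10 is bonded to C11 and C2. These four neighbours are alkene carbons, each bearing one hydrogen, and the two double bonds of the ring are C8-C11 and C2-C9. C4 and C10 are therefore linked by two paths, one through C8 and C11, the other through C9 and C2. The chlorine stands on the other ring, meta to the carbon joined to C4. None of the bonds of that chlorophenyl ring changes, and the bond linking it to C4 stays in place. Two bonds break: H4-C4 and C10-H10. One bond forms: H4-H10, which gives the dihydrogen molecule `[H][H]`. No carbon-carbon bond breaks or forms, and the four alkene carbons keep their hydrogens. Within the six-membered ring, C4-C8, C4-C9, C11-C10 and C10-C2, each drawn single in the reactant, gain double-bond character. C8-C11 and C2-C9, drawn double in the reactant, cease to be isolated double bonds. The other product, `Clc1cccc(-[c:4]2[cH:8][cH:11][cH:10][cH:2][cH:9]2)c1`, has a new benzene ring in place of the diene ring: C4 now bears the chlorophenyl group and no hydrogen, and C10 bears one hydrogen. Both barriers are electronic energies in the gas phase, counted from the reactant at its lowest located minimum, on geometries from B3LYP-D3(BJ)/def2-SVP. At B3LYP-D3(BJ)/def2-SVP this step's barrier is 45.3 kcal/mol, at ωB97M-V/def2-TZVP 48.8 kcal/mol: a move by +3.5 kcal/mol. The class's own record, 73 steps computed alike: a median move of +3.6 kcal/mol, eight of ten from +3.2 kcal/mol to +4.0 kcal/mol: this step lies inside that span. In eight of ten or more of these steps the class's median, added to the barrier at B3LYP-D3(BJ)/def2-SVP, gave the barrier at ωB97M-V/def2-TZVP to within 0.4 kcal/mol: on a next step of the class computed alike allow for that much. For this step too the sum came within the allowance: 48.9 kcal/mol, 0.1 kcal/mol from its barrier at ωB97M-V/def2-TZVP; taken as it is, the barrier at B3LYP-D3(BJ)/def2-SVP misses that at ωB97M-V/def2-TZVP by 3.5 kcal/mol; this step is itself among the 73 steps counted.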